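Student: How high is the barrier of this step, when one saddle point seems to carry several numbers?

Tutor: Start with the drawing: `COC(=O)[N-:1][N+:9](C)=[CH2:3].Clc1ccc([C:7]#[CH:4])cc1>>COC(=O)[N:1]1[N:9](C)[CH2:3][CH:4]=[C:7]1c1ccc(Cl)cc1`. N1 bears the negative charge and the ester group. N9 bears the positive charge and a methyl group, and C3 is a methylene end joined to N9 by a double bond. On the alkyne, C4 carries a hydrogen and C7 carries the chlorophenyl ring. Bonds C3-C4 and N1-C7 form, C3-N9 drops to a single bond, and C4-C7 drops from a triple to a double bond. The product holds a five-membered ring.

The step drawn here, read from left to right, is a 1,3-dipolar cycloaddition of an azomethine imine to an alkyne.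

The forecaster reasoned that the ester carbonyl would spread the charge on N1 and make the dipole less reactive. It reasoned that bending the linear alkyne would cost energy. The forecaster expected frontier orbital overlap to repay part of that cost. For the overall step, the forecaster reasoned that trading two pi bonds for two sigma bonds and neutralising the formal charges should release energy.

Now for the numbers: the level is ωB97M-V/def2-TZVP//B3LYP-D3(BJ)/def2-SVP in the gas phase, the energies are given in electronic energy and a barrier is counted from the separated molecules, unless something else is named. The calculation places the saddle point at an 8.4 kcal/mol barrier at ωB97M-V/def2-TZVP//B3LYP-D3(BJ)/def2-SVP in the gas phase, in electronic energy, above the separated molecules. The blind forecast of 17.0 kcal/mol for the barrier in electronic energy above the separated molecules at ωB97M-V/def2-TZVP//B3LYP-D3(BJ)/def2-SVP in the gas phase lies 8.6 kcal/mol over the calculated value.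

From here we walk through the kinds of energy. Zero-point energy comes in with a 9.0 kcal/mol barrier at ωB97M-V/def2-TZVP//B3LYP-D3(BJ)/def2-SVP in the gas phase, in electronic energy with zero-point energy, above the separated molecules. Enthalpy brings an 8.8 kcal/mol barrier at ωB97M-V/def2-TZVP//B3LYP-D3(BJ)/def2-SVP in the gas phase, in enthalpy, above the separated molecules.

The free energy of activation is the Gibbs free energy of the saddle point minus that of the starting point, at a chosen temperature and standard state.

The harmonic treatment gives a 21.0 kcal/mol barrier at ωB97M-V/def2-TZVP//B3LYP-D3(BJ)/def2-SVP in the gas phase, in free energy (harmonic, 1 atm), above the separated molecules. Treating the low modes after Grimme gives a 22.5 kcal/mol barrier at ωB97M-V/def2-TZVP//B3LYP-D3(BJ)/def2-SVP in the gas phase, in free energy (low modes after Grimme, 1 atm), above the separated molecules. The change of standard state appears as a 19.1 kcal/mol barrier at ωB97M-V/def2-TZVP//B3LYP-D3(BJ)/def2-SVP in the gas phase, in free energy (harmonic, 1 M), above the separated molecules. With the Grimme treatment, the same change appears as a 20.6 kcal/mol barrier at ωB97M-V/def2-TZVP//B3LYP-D3(BJ)/def2-SVP in the gas phase, in free energy (low modes after Grimme, 1 M), above the separated molecules.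

Next, where does the count begin? The two partners can also form a complex, and that offers a second starting point. Counted from the complex of the two partners the barrier in electronic energy at B3LYP-D3(BJ)/def2-SVP in the gas phase is 10.8 kcal/mol higher than counted from the separated molecules. One caution: in a basis of this size each partner borrows the other's basis functions once the two are close, which lowers the complex and the transition state by a few kcal/mol against the separated molecules (basis-set superposition). From the complex itself, the calculation has a 16.6 kcal/mol barrier at ωB97M-V/def2-TZVP//B3LYP-D3(BJ)/def2-SVP in the gas phase, in electronic energy, above the complex of the two partners. The free-energy count from there, with Grimme's low modes, stands at a 17.3 kcal/mol barrier at ωB97M-V/def2-TZVP//B3LYP-D3(BJ)/def2-SVP in the gas phase, in free energy (low modes after Grimme, 1 atm), above the complex of the two partners.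

Last, where does the step lead? The path closes with a -52.6 kcal/mol reaction energy at ωB97M-V/def2-TZVP//B3LYP-D3(BJ)/def2-SVP in the gas phase, in electronic energy, between the minima at the two ends of the path. The geometry level returns a -51.1 kcal/mol reaction energy at B3LYP-D3(BJ)/def2-SVP in the gas phase, in electronic energy, between the minima at the two ends of the path. The two sides show a -61.5 kcal/mol reaction energy at ωB97M-V/def2-TZVP//B3LYP-D3(BJ)/def2-SVP in the gas phase, in electronic energy, between the separate, relaxed molecules of the two sides. The blind forecast of -52.0 kcal/mol for the reaction energy in electronic energy between the separate, relaxed molecules of the two sides at ωB97M-V/def2-TZVP//B3LYP-D3(BJ)/def2-SVP in the gas phase lies 9.5 kcal/mol over the calculated value.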